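`c1ccc(O[C@@H:7]([O:2][CH:9]=[CH2:8])[CH:1]=[CH2:6])cc1>>c1ccc(O/[CH:7]=[CH:1]\[CH2:6][CH2:8][CH:9]=[O:2])cc1` On the way to the transition state, is it the acetal carbon, the ether oxygen of the vinyloxy group, or one of the terminal methylene carbons whose charge changes most toward the negative? As drawn, the reactant `c1ccc(O[C@@H:7]([O:2][CH:9]=[CH2:8])[CH:1]=[CH2:6])cc1` is a mixed acetal whose central carbon bears a phenoxy group, a vinyloxy group and a vinyl group; the product `c1ccc(O/[CH:7]=[CH:1]\[CH2:6][CH2:8][CH:9]=[O:2])cc1` is an aldehyde with a phenyl enol ether at the other end of its chain. C8-C6 forms and O2-C7 breaks, and the reacting atoms make up a ring of six atoms, a chair, at the transition state.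

In e, and in the order reactant end of the path, transition state, product end, the labelled atoms bear these IAO charges, at B3LYP-D3(BJ)/def2-SVP: C8 -0.36, -0.33, -0.28; C9 0.06, 0.13, 0.27; O2 -0.35, -0.47, -0.38; C7 0.27, 0.19, 0.05; C1 -0.15, -0.18, -0.19; C6 -0.27, -0.22, -0.23. O2 is the oxygen that links the acetal carbon to the vinyl group in the reactant and that stands as the aldehyde oxygen in the product, and the largest shift toward negative charge among the labelled atoms on the way to the transition state is O2's: 0.12 e.

Bond by bond, the Wiberg order (IAO basis, at B3LYP-D3(BJ)/def2-SVP) at the reactant end of the path, the transition state, the product end: C8-C6 0.00, 0.26, 0.97; O2-C7 0.93, 0.35, 0.00; C9-O2 1.04, 1.37, 1.92; C7-C1 0.99, 1.29, 1.85; C8-C9 1.90, 1.56, 1.00; C1-C6 1.97, 1.60, 1.03. O2-C7 joins the vinyloxy oxygen to the acetal carbon, whereas C8-C6 joins the two terminal methylene carbons of the reactant's alkene groups; of the bonds that form or break, O2-C7, which breaks, has come furthest at the transition state, 63% of its change in bond order, and C8-C6, which forms, least, 27%. The synchronicity at the transition state is 0.60: it is counted only over the bonds that form or break (C8-C6 and O2-C7), not over those that only change their order, and 1 would mean that all of them have gone through the same share of their change in bond order. Added up over the changing bonds that end at one atom, the Wiberg orders at the reactant end of the path, at the transition state and at the product end come to: O2 (O2-C7 and C9-O2): 1.97, 1.72, 1.92, lowest at the transition state.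

For this passage from the acetal to the aldehyde through the chair, the calculation gives a barrier of 30.8 kcal/mol in electronic energy above the reactant at its lowest located minimum at ωB97M-V/def2-TZVP//B3LYP-D3(BJ)/def2-SVP in the gas phase.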